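The forecaster reasoned from `c1[c:3]([Cl:1])nc(NCc2occc2)c2nc[nH]c21.C([NH2:4])CC>>[Cl-:1].C(CC)[NH2+:4][c:3]1cc2[nH]cnc2c(NCc2ccco2)n1` that two neutral partners would have to separate charge in the gas phase. What happens here is an attack by a neutral amine on a chlorine-bearing heteroaryl carbon.

What should the ring itself contribute? In the forecaster's view the ring nitrogen beside C3 could take up negative charge as N4 adds. The forecaster thought the furfurylamino group and the fused imidazole would feed electrons into the ring and work against the attack. It judged that C3 would attract the amine only weakly.

What should the barrier then carry? The forecaster argued that the main penalty would come from the gas phase. It reasoned that a positive nitrogen and a departing chloride would have nothing around them to stabilise either charge. It assumed that no base would remove a proton from N4. Some relief should come from attraction between the hydrogens on N4 and the leaving chloride. The forecaster concluded that this relief would be only partial.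

What should the two bonds look like at the top? The forecaster expected a late transition state because it judged the ionic product side to be high in energy. It inferred that C3-N4 should be substantially formed there. It reasoned that Cl1-C3 should be well stretched beyond its usual length. Chloride departure was thought to drive the step over the top.

How high is the barrier in the calculation? Behind the geometries and energies stands a neural network potential, OrbMol v2. Barriers count from the complex of the two partners, as gas-phase electronic energy. The calculation gives the step a 32.9 kcal/mol barrier. The blind forecast of 37.0 kcal/mol for the barrier lies 4.1 kcal/mol over the calculated value. The start is one located arrangement of the partners, in one conformer, which need not be the lowest.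

And the energy of the whole step? The step as drawn has a reaction energy of -12.1 kcal/mol, from one end of the path to the other, the products staying together as an ion pair. At this level the ionic product side lies below the starting complex, so the guess that it would be high in energy did not hold.

Now the bonds at the transition state. Bond orders (Wiberg) and charges were taken from GFN2-xTB. The transition state carries a C3-N4 bond order of 0.56 at the saddle and a Cl1-C3 bond order of 0.71.

What is the length of the new bond? The product has C3-N4 of length 1.46 Å at the end of the path; the transition state has C3-N4 at 1.73 Å at the saddle point. The guess of 1.65 Å for C3-N4 is 0.08 Å shorter than the calculated value.

And the bond to chlorine? The reactant has a Cl1-C3 separation of 1.75 Å in the path's first minimum; the transition state has Cl1-C3 at 1.95 Å at the saddle. The forecast of 2.30 Å for Cl1-C3 is 0.35 Å longer than the calculated value. The potential approximates ωB97M-V in def2-TZVPD. One shift fitted to DFT on related steps lowered the energy of the saddle point by three tenths of a kcal/mol.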